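In `CC(C)(C)[CH2:1][C:8](=O)[CH:2]=[N+:9]=[N-:4]` the carbonyl carbon C8 sits between two carbon neighbours. On one side is the methylene C1, which carries a tert-butyl group. On the other is C2, a carbon with one hydrogen that is joined to the diazo unit through N9, with N4 as the terminal nitrogen. The products are `CC(C)(C)[CH2:1][CH:2]=[C:8]=O` and `[N:9]#[N:4]`. Reading the two sides against each other gives the bookkeeping of the step. C2-N9 breaks, N9-N4 rises to a triple bond, and the two nitrogen atoms leave as a molecule of their own. C1-C8 breaks and C1-C2 forms, so the methylene with its tert-butyl group moves from the carbonyl carbon to the neighbouring carbon. C8-C2 rises to a double bond, which leaves C8 doubly bonded to oxygen on one side and to C2 on the other. The whole change is written as `CC(C)(C)[CH2:1][C:8](=O)[CH:2]=[N+:9]=[N-:4]>>CC(C)(C)[CH2:1][CH:2]=[C:8]=O.[N:9]#[N:4]`.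

The drawn structures tell which bonds change; they are silent on the price. How high is the saddle point above the diazo ketone, and how does the energy of the two separate products stand against it? And how does each number depend on the level at which it is evaluated? One convention applies to what comes next: energies are given in electronic energy at B3LYP-D3(BJ)/def2-SVP in the gas phase, unless something else is named, and a barrier is counted from the reactant at its lowest located minimum. The saddle point and the minima on both sides were optimised at that level, and every other level enters as a single-point evaluation on those structures.

At the level of the geometries themselves, the step has a 43.7 kcal/mol barrier in electronic energy above the reactant at its lowest located minimum at B3LYP-D3(BJ)/def2-SVP in the gas phase. The balance of the step comes out as a reaction energy of -22.1 kcal/mol in electronic energy between the separate, relaxed molecules of the two sides at B3LYP-D3(BJ)/def2-SVP in the gas phase.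

The nearest relative by name comes next, and there the calculation finds a 40.8 kcal/mol barrier in electronic energy above the reactant at its lowest located minimum at B3LYP/6-31G(d)//B3LYP-D3(BJ)/def2-SVP in the gas phase. Set against the starting level, going from B3LYP-D3(BJ)/def2-SVP to B3LYP/6-31G(d)//B3LYP-D3(BJ)/def2-SVP, in electronic energy in the gas phase, lowers the barrier, counted from the reactant at its lowest located minimum, by 2.9 kcal/mol. The balance of the step is a reaction energy of -26.6 kcal/mol in electronic energy between the separate, relaxed molecules of the two sides at B3LYP/6-31G(d)//B3LYP-D3(BJ)/def2-SVP in the gas phase.

With the basis set of that second evaluation retained, the next level yields a 40.2 kcal/mol barrier in electronic energy above the reactant at its lowest located minimum at M06-2X/6-31G(d)//B3LYP-D3(BJ)/def2-SVP in the gas phase. For this change of level, going from B3LYP-D3(BJ)/def2-SVP to M06-2X/6-31G(d)//B3LYP-D3(BJ)/def2-SVP, in electronic energy in the gas phase, lowers the barrier, counted from the reactant at its lowest located minimum, by 3.5 kcal/mol. The two sides are separated by a reaction energy of -28.3 kcal/mol in electronic energy between the separate, relaxed molecules of the two sides at M06-2X/6-31G(d)//B3LYP-D3(BJ)/def2-SVP in the gas phase.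

The fourth level shares the basis set of the geometry optimisation, and the computed result is a 48.5 kcal/mol barrier in electronic energy above the reactant at its lowest located minimum at PBE0-D3(BJ)/def2-SVP//B3LYP-D3(BJ)/def2-SVP in the gas phase. Here going from B3LYP-D3(BJ)/def2-SVP to PBE0-D3(BJ)/def2-SVP//B3LYP-D3(BJ)/def2-SVP, in electronic energy in the gas phase, raises the barrier, counted from the reactant at its lowest located minimum, by 4.9 kcal/mol. Its value for the balance is a reaction energy of -19.1 kcal/mol in electronic energy between the separate, relaxed molecules of the two sides at PBE0-D3(BJ)/def2-SVP//B3LYP-D3(BJ)/def2-SVP in the gas phase.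

The final level of the set assigns the step a 38.5 kcal/mol barrier in electronic energy above the reactant at its lowest located minimum at ωB97X-D/def2-TZVP//B3LYP-D3(BJ)/def2-SVP in the gas phase. Relative to the optimisation level, going from B3LYP-D3(BJ)/def2-SVP to ωB97X-D/def2-TZVP//B3LYP-D3(BJ)/def2-SVP, in electronic energy in the gas phase, lowers the barrier, counted from the reactant at its lowest located minimum, by 5.2 kcal/mol. The same single points give a reaction energy of -30.7 kcal/mol in electronic energy between the separate, relaxed molecules of the two sides at ωB97X-D/def2-TZVP//B3LYP-D3(BJ)/def2-SVP in the gas phase.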